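`CC[C:1](=[O:7])[C@@:3](OC)([O-:8])[CH2:2]C(C)C`

How far has the shift of C2 from C3 to C1 gone at the transition state, and what does it cost? The step as drawn is `CC[C:1](=[O:7])[C@@:3](OC)([O-:8])[CH2:2]C(C)C>>CC[C@@:1]([O-:7])([C:3](OC)=[O:8])[CH2:2]C(C)C`.

The step drawn here, read from left to right, is a 1,2-shift of a carbon group in the alkoxide adduct of an aliphatic 1,2-diketone, the migration step of the benzilic ester rearrangement.

On the left, C3 carries four groups: the methoxy group, the oxide oxygen O8, the methylene carbon C2 of the isobutyl group, and C1. C1 is a ketone carbon with an ethyl group and a double bond to O7. The formal negative charge stands on O8. On the right, C1 carries the oxide oxygen O7, the ethyl group, C2 and C3, and C3 is the carbon of an ester group, with the methoxy group and a double bond to O8. The negative charge now stands on O7. So C2-C1 forms and C3-C2 breaks, while C1 and C3 stay bonded to each other. In the same step, O8-C3 rises to a double bond and C1-O7 drops to a single bond.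

What are the two carbon-carbon bonds like at their ends of the path? The bond that breaks starts with C3-C2 at 1.56 Å at the reactant end of the path, and the bond that forms ends with C2-C1 at 1.56 Å at the product end of the path.

How long are they at the saddle point? The optimised structure has 2.27 Å for C2-C1 and 2.16 Å for C3-C2 at the transition state.

How far has each bond come? By bond order is meant the Wiberg bond order in the IAO basis, by charge the IAO charge, at B3LYP-D3(BJ)/ma-def2-SVP (with p functions on hydrogen). The same structure has a bond order of 0.27 for C2-C1 at the transition state and a bond order of 0.36 for C3-C2. Along the way to the product, C2-C1 has covered 28% of the way to its product bond order, and C3-C2 has covered 62% of the way to its product bond order. The two carbon-oxygen bonds stand at a bond order of 1.44 for O8-C3 and a bond order of 1.52 for C1-O7.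

Where between reactant and product does this point lie? The two forming and breaking bonds have made 45% of their change in bond order on average, and this is a central transition state. Is there an intermediate with C2 parked between its two neighbours? The path runs in one stage.

Does C2 gain electrons as it travels? The calculation places -0.29 e on C2 at the reactant end of the path and -0.38 e on C2 at the transition state. Its new partner carries 0.35 e on C1 at the reactant end of the path and 0.29 e on C1 at the transition state. Its old partner carries 0.39 e on C3 at the reactant end of the path and 0.42 e on C3 at the transition state.

How high is the pass? Unless something else is named, barriers are counted from the minimum at the reactant end of the path and given in electronic energy, in a conductor-like polarizable continuum model of water, at ωB97M-V/def2-TZVP//B3LYP-D3(BJ)/ma-def2-SVP (with p functions on hydrogen); the geometries were optimised in that medium too. The climb to the saddle point comes out as a barrier that comes to 24.0 kcal/mol above the minimum at the reactant end of the path, in electronic energy at ωB97M-V/def2-TZVP//B3LYP-D3(BJ)/ma-def2-SVP (with p functions on hydrogen) in a conductor-like polarizable continuum model of water.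

How much does the continuum add to the barrier? The barrier, counted from the reactant at its lowest located minimum, rises by 4.6 kcal/mol on the way from the gas phase into a conductor-like polarizable continuum model of water, at B3LYP-D3(BJ)/ma-def2-SVP (with p functions on hydrogen), both on the geometries optimised in a conductor-like polarizable continuum model of water, in electronic energy.

Where does the step end, once the oxide sits on O7 and the ester group is complete? The calculation gives a -5.5 kcal/mol reaction energy between the minima at the two ends of the path, in electronic energy at ωB97M-V/def2-TZVP//B3LYP-D3(BJ)/ma-def2-SVP (with p functions on hydrogen) in a conductor-like polarizable continuum model of water.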